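Notes to self on the ring opening `C=[C:4]1[O:6][N:7]=[C:8]1N>>C=[C:4]=[C:8](N)[N:7]=[O:6]`. Start with what the drawing shows. The reactant `C=[C:4]1[O:6][N:7]=[C:8]1N` is a ring of four atoms: C4, O6, N7 and C8. C4 carries a methylene group outside the ring through a double bond, and C8 carries an amino group. O6 sits between C4 and N7, and N7 is doubly bonded to C8.

The product `C=[C:4]=[C:8](N)[N:7]=[O:6]` is an open chain. C4-O6 breaks, and that is the only bond that goes. C8-C4 rises to a double bond, so C4 ends up as the middle carbon of an allene, with the methylene group on its other side. C8-N7 drops to a single bond. O6-N7 rises to a double bond, which leaves a nitroso group on C8 next to the amino group. At the saddle point the reacting atoms form a ring of four atoms.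

The saddle point and the minima on both sides were optimised at B3LYP-D3(BJ)/def2-SVP in the gas phase; every other level is a single point on those geometries. Questions to keep open: How high is the barrier at the geometry's own level? What does each of the other levels give for it? How far does each of them shift it?

Convention, before any energy: energies are given in electronic energy at B3LYP-D3(BJ)/def2-SVP in the gas phase, unless something else is named, and a barrier is counted from the minimum at the reactant end of the path.

Barriers, level by level: with the saddle point and the minima on both sides kept as optimised at B3LYP-D3(BJ)/def2-SVP, the barrier in electronic energy above the minimum at the reactant end of the path in the gas phase comes to 44.5 kcal/mol at B3LYP-D3(BJ)/def2-SVP, 44.7 kcal/mol at B3LYP/def2-SVP, 50.7 kcal/mol at M06-2X/def2-TZVP and 49.2 kcal/mol at ωB97M-V/def2-TZVP.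

Now the reaction energies, same order of levels. At the geometry's own level the ring opening comes with a 20.6 kcal/mol reaction energy in electronic energy between the minima at the two ends of the path at B3LYP-D3(BJ)/def2-SVP in the gas phase. The single point next in line has a 20.6 kcal/mol reaction energy in electronic energy between the minima at the two ends of the path at B3LYP/def2-SVP//B3LYP-D3(BJ)/def2-SVP in the gas phase. Then comes a 22.5 kcal/mol reaction energy in electronic energy between the minima at the two ends of the path at M06-2X/def2-TZVP//B3LYP-D3(BJ)/def2-SVP in the gas phase. The remaining level yields a 24.0 kcal/mol reaction energy in electronic energy between the minima at the two ends of the path at ωB97M-V/def2-TZVP//B3LYP-D3(BJ)/def2-SVP in the gas phase.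

Finally the shifts of the barrier against the geometry's own level, again in that order. Going from B3LYP-D3(BJ)/def2-SVP to B3LYP/def2-SVP//B3LYP-D3(BJ)/def2-SVP, in electronic energy in the gas phase, moves the barrier, counted from the minimum at the reactant end of the path, by 0.2 kcal/mol, which counts as about the same. Going from B3LYP-D3(BJ)/def2-SVP to M06-2X/def2-TZVP//B3LYP-D3(BJ)/def2-SVP, in electronic energy in the gas phase, raises the barrier, counted from the minimum at the reactant end of the path, by 6.2 kcal/mol. Going from B3LYP-D3(BJ)/def2-SVP to ωB97M-V/def2-TZVP//B3LYP-D3(BJ)/def2-SVP, in electronic energy in the gas phase, raises the barrier, counted from the minimum at the reactant end of the path, by 4.7 kcal/mol.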